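As drawn, `[CH3:6][C@@:2]1([CH2:1][C:5]#[N:4])CN1` carries four different neighbours on one carbon. C2 is a member of the three-membered ring and is bonded there to the ring nitrogen and to the ring methylene carbon. Outside the ring it holds the methyl carbon C6, one of whose hydrogens is H6, and the methylene carbon C1. C1 in turn bears the cyano group, made of C5 and N4. The labelled reaction is `C1N[C@:2]1([CH3:6])[CH2:1][C:5]#[N:4]>>C1N[C:2]1=[CH2:6].[NH:4]=[C:5]=[CH2:1]`. Counting round from H6 through C6, C2, C1 and C5 to N4 gives six atoms, and these make up the ring of the transition state. Within that ring N4-H6 forms. C6-H6 breaks, and C2-C1 breaks. C6-C2 rises to a double bond, which leaves the ring fragment `[CH2:6]=[C:2]1CN1`. C1-C5 also rises to a double bond, and C5-N4 drops from a triple to a double bond. The other fragment is `[CH2:1]=[C:5]=[NH:4]`, in which the former H6 sits on N4.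

A forecaster who saw only the structures reasoned as follows. The forecaster held that a linear cyano nitrogen would accept a hydrogen poorly. It reasoned that a double bond placed outside a three-membered ring would add to the cost. Both products were expected to lie high above the reactant, so the transition state should be late. The barrier was guessed by starting from hydrocarbon fragmentations of the same type and then moving upward for these two features. On the sequence, the forecaster argued that C1 could carry developing charge next to the cyano group and that C2 could be supported by the lone pair of the ring nitrogen. It therefore expected C2-C1 to change before C6-H6, with H6 passing over like a proton afterwards. The forecaster pictured all of this as one coupled event, and it expected no intermediate.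

Two conventions are needed to follow the path: unless something else is named, an energy here is an electronic energy at B3LYP-D3(BJ)/def2-SVP in the gas phase, and a barrier is counted from the minimum at the reactant end of the path. Further, the bond orders are of Wiberg's kind, in the IAO basis and the charges are IAO charges.

The place to look at the reactant end is the gap between H6 and N4, beside the two bonds that are to be given up. The calculation gives a point close to the start: 4% into the stretch of the path in which the bonds change, the electronic energy at B3LYP-D3(BJ)/def2-SVP in the gas phase stands at 23.1 kcal/mol above the minimum at the reactant end of the path; N4-H6 is 1.96 Å long (bond order 0.03), C6-H6 is 1.09 Å long (0.92), C2-C1 is 1.76 Å long (0.87).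

From here the eye should stay on the same three distances and go to the other end of the stretch, where the two fragments are to be told apart. There, 98% into that stretch the energy stands at 64.6 kcal/mol; N4-H6 is 1.04 Å long (bond order 0.81), C6-H6 is 1.96 Å long (0.06), C2-C1 is 2.68 Å long (0.05).

Where does the top of the path lie between these points? According to the calculation, the transition state comes at 68% of the stretch of the path in which the bonds change. On the position, the blind forecast that the transition state would be late holds: judged by how far the bond changes have come, the transition state is late.

How high is that top? The path itself gives a barrier of 73.9 kcal/mol in electronic energy above the minimum at the reactant end of the path at B3LYP-D3(BJ)/def2-SVP in the gas phase. A single-point energy on the same geometries gives a barrier of 82.5 kcal/mol in electronic energy above the minimum at the reactant end of the path at ωB97M-V/def2-TZVP//B3LYP-D3(BJ)/def2-SVP in the gas phase. On the height, the blind forecast of 62.0 kcal/mol for the barrier in electronic energy above the minimum at the reactant end of the path at B3LYP-D3(BJ)/def2-SVP in the gas phase came out 11.9 kcal/mol too low.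

Do the bonds of the six-atom ring change one by one? For the carbon-carbon bond, C2-C1 reaches half of its change at 57% of the stretch of the path in which the bonds change. For the bond from carbon to hydrogen, C6-H6 reaches half of its change at 64% of that stretch. On the sequence, the blind forecast that C2-C1 would change before C6-H6 along the path has the numbers leaning in its favour: they put C2-C1 ahead, though not by enough on every measure for a firm call.

What remains is the shape of the profile, and here the forecast that the path would run in one stage holds: the path has a single stage.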